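In `[H]/N=[C:2](\C(C)N)[C:1](=[O:7])[CH:4]=C>>[O+:7]#[C-:1].[H]/N=[C:2](\C(C)N)[CH:4]=C`, the bond to be made is C2-C4 and the bonds to be broken are C1-C2 and C1-C4. A carbon-carbon bond forms, two carbon-carbon bonds break and a carbon-oxygen double bond becomes a triple bond: this pattern the step shares with the other members of its class, steps that start from one molecule, all from two public data sets, all recomputed alike. The class takes in which changing bonds share an atom and leaves out all else in a structure; in size the members go up to 10 non-hydrogen atoms.

The reactant is an open-chain molecule with a ketone at its centre: C1 carries the carbonyl oxygen O7 and stands between two carbons, C2 and C4. C2 is the carbon of an imine. Its double bond goes to a nitrogen that bears one hydrogen, and its remaining substituent is an aminoethyl group, attached through a carbon that carries a methyl group and an amino group. C4 is the inner carbon of a vinyl group: it bears one hydrogen and a double bond to a terminal methylene. At the saddle point, C1, C2 and C4 form a three-membered ring, and O7 lies outside it. The products are carbon monoxide and an open-chain imine. Carbon monoxide has C1 and O7 joined by a triple bond, with a formal negative charge on C1 and a formal positive charge on O7, and C1 bears no other atom. In the imine, the new bond C2-C4 puts the vinyl group directly on C2.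

Electronic energies in the gas phase, barriers from the minimum at the reactant end of the path; both levels on geometries from B3LYP-D3(BJ)/def2-SVP. The barrier of this step: 84.9 kcal/mol at M06-2X/def2-TZVP; 86.1 kcal/mol at ωB97M-V/def2-TZVP; the move, +1.2 kcal/mol. The 37 steps of its class computed alike show +1.3 kcal/mol in the median for that change, eight of ten between 0.0 kcal/mol and +2.0 kcal/mol: this step lies inside that span. A next step of this class computed alike: its barrier at M06-2X/def2-TZVP plus the class's median, give or take 1.3 kcal/mol, is what to expect at ωB97M-V/def2-TZVP: it held in eight of ten or more of these steps. If nothing is added, this step's barrier at M06-2X/def2-TZVP is 1.2 kcal/mol off the one at ωB97M-V/def2-TZVP; the sum with the median, 86.2 kcal/mol, is 0.1 kcal/mol off, within the allowance. This step is itself among the 37 steps counted.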